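`FC(F)c1cccc[n:5]1.Clc1ccc([C:9](=[O:3])[O:2][OH:6])cc1`

The bonds N5-O6, H6-O3, O6-H6 and O6-O2 are the ones that have to be made and broken in `FC(F)c1cccc[n:5]1.Clc1ccc([C:9](=[O:3])[O:2][OH:6])cc1>>FC(F)c1cccc[n+:5]1[O-:6].Clc1ccc([C:9]([OH:3])=[O:2])cc1`. As drawn, from left to right, this step is an oxidation of a pyridine at nitrogen to its N-oxide by a peracid.

The pyridine `FC(F)c1cccc[n:5]1` is a six-membered ring with one nitrogen, N5, which bears no substituent of its own. One of the two ring carbons bonded to N5 carries a difluoromethyl group, whose carbon holds two fluorines and one hydrogen. The peracid `[O:3]=[C:9]([O:2][OH:6])c1ccc(Cl)cc1` has a benzene ring with a chlorine on one ring carbon and, para to it, the carbon C9. C9 is double-bonded to O3 and single-bonded to O2; O2 is joined to O6, and O6 holds H6, the one hydrogen of this chain.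

Two bonds form and two break. O6 passes from O2 to N5: N5-O6 forms and O6-O2 breaks. H6 passes from O6 to O3: O6-H6 breaks and H6-O3 forms. At C9 the drawing changes as well: C9-O3 drops to a single bond, and O2-C9 rises to a double bond. Neither reactant as drawn carries a formal charge. In the product `[O-:6][n+:5]1ccccc1C(F)F`, N5 bears a formal positive charge and O6, now bonded to N5 alone, a formal negative charge. The other product, `[O:2]=[C:9]([OH:3])c1ccc(Cl)cc1`, is a carboxylic acid, with the chlorine-bearing ring on its carbon C9.

All barriers rest on electronic energies from B3LYP-D3(BJ)/def2-SVP; the structures are the gas-phase ones throughout, and a solvent model is laid on them in single-point calculations; as its zero a barrier has the separated molecules. This step's barrier stands at 7.1 kcal/mol in a conductor-like polarizable continuum model of acetonitrile and at 7.9 kcal/mol in the SMD (solvation model based on density) continuum model of acetonitrile; that makes a shift of +0.8 kcal/mol. With 55 steps of this class counted, the median shift of the barrier is +1.4 kcal/mol; eight of ten lie between +0.9 kcal/mol and +1.7 kcal/mol; this step is one of the counted; it lies below that span. Where a further step of this class comes in, the estimate of the barrier in the SMD model of acetonitrile is the value in the conductor-like model of acetonitrile plus 1.4 kcal/mol; the margin that goes with the estimate is 0.5 kcal/mol, the farthest that the span runs from its median; no error of a continuum model is in that margin, only the spread of the shift. On the present step 7.1 kcal/mol plus 1.4 kcal/mol comes out at 8.5 kcal/mol, beside 7.9 kcal/mol computed in the SMD model of acetonitrile, so that 0.6 kcal/mol lies between the two, outside the margin; had nothing been added, 0.8 kcal/mol would lie between the two. On the same geometries the more reliable ωB97M-V/def2-TZVP puts this step's gas-phase barrier 10.9 kcal/mol higher than B3LYP-D3(BJ)/def2-SVP does.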